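Which bonds have to be made and broken in `CCC[C:7]1=[CH:11][CH:2]=[C:4](C)[CH2:10][CH2:9]1.Cl[C:5]#[CH:8]>>CCC[c:7]1[cH:11][cH:2][c:4](C)[cH:10][cH:9]1.Cl[CH:5]=[CH2:8]`? As drawn, from left to right, this step is a transfer of two hydrogens from a cyclohexadiene to an alkyne, drawn as one step. H10 passes from C10 to C8, and H9 passes from C9 to C5: H10-C10 and C9-H9 break, while H10-C8 and H9-C5 form.

What carries these atoms? The cyclohexadiene `CCC[C:7]1=[CH:11][CH:2]=[C:4](C)[CH2:10][CH2:9]1` is a six-membered carbon ring with double bonds at C7-C11 and C2-C4, joined through C11-C2. C9 and C10 are neighbouring methylene carbons of the ring, each with two hydrogens. C9 is bonded to C7, which bears a propyl group, and C10 is bonded to C4, which bears a methyl group. The alkyne `[CH:8]#[C:5]Cl` has its triple bond at C8-C5, with a chlorine on C5 and a hydrogen on C8.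

What is new in the products? In `CCC[c:7]1[cH:11][cH:2][c:4](C)[cH:10][cH:9]1` the six carbons form a benzene ring, in which C9 and C10 each bear one hydrogen. In `[CH2:8]=[CH:5]Cl` C8-C5 is a double bond; C5 bears the chlorine and the former H9, and C8 bears the former H10 beside its own hydrogen.

The geometries come from B3LYP-D3(BJ)/def2-SVP; the barriers, electronic energies in the gas phase, count from the separated molecules. From B3LYP-D3(BJ)/def2-SVP to ωB97M-V/def2-TZVP this step's barrier goes from 21.4 kcal/mol to 32.4 kcal/mol: by +11.0 kcal/mol. Computed alike, 46 steps of its class show a median move of +11.0 kcal/mol; the middle eight tenths reach from +10.8 kcal/mol to +11.4 kcal/mol: this step lies inside that span. The ωB97M-V/def2-TZVP barrier of a next step computed alike is estimated from its B3LYP-D3(BJ)/def2-SVP barrier by adding the class's median, and 0.4 kcal/mol is the allowance: among the steps counted the allowance covered eight of ten or more. With no median added, this step's two barriers, 21.4 kcal/mol and 32.4 kcal/mol, are 11.0 kcal/mol apart; the sum with the median is 32.4 kcal/mol, 0.0 kcal/mol the distance left: within the allowance. This step is one of the 46 steps counted.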